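`C/[C:1](C1OCCO1)=[S+:9]\[O-:7].COC(=O)[CH:5]=[CH2:2]>>COC(=O)[C@H:5]1[O:7][S:9][C@:1](C)(C2OCCO2)[CH2:2]1`

`C/[C:1](CC#N)=[S+:9]\[O-:7].COC(=O)[CH:5]=[CH2:2]>>COC(=O)[C@H:5]1[O:7][S:9][C@:1](C)(CC#N)[CH2:2]1`

Read from left to right, both reactions drawn here are of one class: each is a 1,3-dipolar cycloaddition of a sulfine (a thiocarbonyl oxide) to an alkene.

What stays the same in the 1,3-dioxolan-2-yl member and the cyanomethyl member is the alkene and the set of atoms that react. The alkene is methyl acrylate: C2 is its terminal methylene, and C5 is the alkene carbon that bears the ester group. In each sulfine, C1 is doubly bonded to S9, S9 carries the formal positive charge, and O7, bonded to S9, carries the formal negative charge. C1 also bears a methyl group in both members. Two bonds form in each reaction, C1-C2 and O7-C5, and no bond is drawn as breaking. C1-S9 drops to a single bond, and C2-C5 drops to a single bond. Each product is a saturated five-membered ring with the atom sequence C1, C2, C5, O7, S9, closed by the bond from S9 to C1, and with the ester group on C5.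

The one group that is changed stands on C1, an atom that gains a bond. In the 1,3-dioxolan-2-yl member it is a five-membered ring with two oxygens, bonded to C1 through the ring carbon between those oxygens. In the cyanomethyl member it is a methylene carrying a cyano group, bonded to C1 through that methylene. In each product, C1 carries the methyl group, this group, S9 and C2.

The zero of both barriers is the separated molecules; no structure is optimised anew in the solvent model: the geometries are the gas-phase ones; the barriers are told in electronic energy, all of them at B3LYP-D3(BJ)/def2-SVP; a gap is called only where it is larger than 1.0 kcal/mol.

In the gas phase, the 1,3-dioxolan-2-yl member has a barrier of 8.5 kcal/mol and the cyanomethyl member one of 10.1 kcal/mol: the 1,3-dioxolan-2-yl member has the lower one, by 1.6 kcal/mol.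

The 1,3-dioxolan-2-yl member comes to a barrier of 9.8 kcal/mol in a conductor-like polarizable continuum model of toluene, the cyanomethyl member to one of 11.0 kcal/mol: the two lie 1.2 kcal/mol apart, and the 1,3-dioxolan-2-yl member has the lower barrier.

The change from the gas phase to the conductor-like model of toluene moves the 1,3-dioxolan-2-yl member's barrier by +1.3 kcal/mol and the cyanomethyl member's by +0.9 kcal/mol; with its sign, as the cyanomethyl member's barrier less the 1,3-dioxolan-2-yl member's, the gap reads +1.6 kcal/mol and then +1.2 kcal/mol: a move of 0.4 kcal/mol.

Across 436 counted pairs of 356 reactions in this class, the same change of medium moves a barrier by 1.2 kcal/mol in the median and a pair's gap by 0.3 kcal/mol, sizes without sign; eight of ten gaps move by 0.6 kcal/mol or less; counted over the 297 pairs whose gap is called in the gas phase: the same order in the conductor-like model of toluene in 272, the other order in none, too close to call in 25; the count holds this pair too.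

With a further pair of the class in view, take the gap in the gas phase as the estimate of the gap in the conductor-like model of toluene, usually to within 0.6 kcal/mol; a single barrier is another matter: its median move, 1.2 kcal/mol, is at least twice the gap's, 0.3 kcal/mol; none of these numbers says how accurate the continuum model is.

With 0.4 kcal/mol, the move of this pair's gap lies within the 0.6 kcal/mol that eight of ten keep; the pair's order holds: the 1,3-dioxolan-2-yl member has the lower barrier in the gas phase and in the conductor-like model of toluene.

How often such an estimate holds was counted on some computed cases of the class; for further cases it may hold less often.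

Each member's transition state is the exo one; the endo paths are not compared here. A basis as small as def2-SVP describes oxidised sulfur poorly. The gas-phase barriers are better taken from ωB97M-V/def2-TZVP, which on the same geometries gives 20.6 kcal/mol for the 1,3-dioxolan-2-yl member and 21.3 kcal/mol for the cyanomethyl member.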